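Every bond stays in place on both sides of the step, and in each molecule below the start and the end share a single drawing. The step, each time, is the passage of two joined aromatic rings through a common plane. The task is to take three such molecules, read what sits at each axis, and place their barriers in order. The neural network potential OrbMol v2 provided both geometries and energies.

The first case is `F[c:7]1cc2ccccc2[cH:2][c:5]1-[n:1]1[c:8]([C:4](Nc2c(cc(C3=NCCN3C)cc2)F)=[O:6])cc(C(F)(F)F)[n:9]1`, compound P. The bond N1-C5 joins a five-membered pyrazole ring, with a trifluoromethyl group on the carbon bonded to N9, to a naphthalene ring system. C4 is the carbonyl carbon of an amide, whose nitrogen bears a fluorinated benzene ring, and that ring in turn carries a five-membered ring with two nitrogens. Of the four atoms beside the axis of compound P, C7 bears a fluorine, C2 bears a hydrogen, C8 bears an acyl carbon and N9 is bare. Going through the plane brings C8 of compound P past C2 and N9 past C7. The twist about N1-C5 of compound P is about 50° in the first minimum, 4° at the saddle point and about 55° in the second minimum. C4-C8 of compound P turns as well on the way. At the saddle point, where C8 of compound P meets C2, O6···H2 is down to 2.16 Å.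

The second case is `C1Cc2c(CC1)[c:16]([c:15](-[n:14]1[c:13](=O)cc(c(C#N)[c:17]1[NH2:12])C)[s:11]2)[C:10](OCC)=O`, compound Q. The bond N14-C15 joins a six-membered pyridone ring, with a methyl group and a cyano group on its carbons, to a thiophene ring fused to a saturated six-membered carbon ring. C10 is the carbonyl carbon of an ethyl ester. Next to the axis of compound Q, C17 bears an amino group, C13 bears a carbonyl oxygen, C16 bears an acyl carbon and S11 is bare. Going through the plane brings C17 of compound Q past S11 and C13 past C16. The twist about N14-C15 of compound Q goes from about 85° in the first minimum to 4° in the transition state and to about 85° in the second minimum. The group joined through C10-C16 of compound Q turns as well. At the transition state, where C17 of compound Q meets S11, H12···S11 is down to 2.40 Å.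

The third case is `c1(cc[c:21]([c:22]([cH:19]1)-[c:23]1[c:25](sc(-c2nc(ncc2)N)[n:20]1)C(N)=[O:18])F)F`, compound R. The bond C23-C22 joins a five-membered thiazole ring to a benzene ring with two fluorines. The thiazole also carries an aminopyrimidine ring on the carbon between its sulfur and N20, and the acyl carbon on C25 belongs to a primary amide. Of the four atoms beside the axis of compound R, C21 bears a fluorine, C19 bears a hydrogen, C25 bears an acyl carbon and N20 is bare. At the transition state C25 of compound R faces C19 and N20 faces C21. The twist of one ring against the other of compound R reads 2° at the saddle, against about 60° in the first minimum and about 55° in the second minimum. Where C25 of compound R passes C19, O18···H19 closes to 2.17 Å at the saddle point. The potential aims to copy ωB97M-V/def2-TZVPD.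

How do the barriers of these three steps rank? Barriers count from the starting form, as gas-phase electronic energy. The calculation yields a barrier of 10.9 kcal/mol for compound P and a barrier of 21.9 kcal/mol for compound Q. The remaining case comes out with a barrier of 4.9 kcal/mol for compound R. One starting conformer of each molecule was followed. The end of compound P lies at 0.2 kcal/mol against the start, which counts as level. Each molecule has a single located transition state here, and more may exist. The end of compound Q lies at 0.7 kcal/mol against the start, which counts as level. End minus start of compound R is 0.3 kcal/mol, too little to call one the lower. The molecules differ in more than the groups next to the axis. With all three values in hand, the order can now be stated. Ranked by rising barrier: compound R, compound P, compound Q.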